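`O=[C:1]([N:5]=[N+:7]=[N-:8])[c:2]1cccc(F)c1`

The carbonyl carbon C1 of `[N-:8]=[N+:7]=[N:5][C:1](=O)[c:2]1cccc(F)c1` carries three groups: the carbonyl oxygen, an azide chain bonded through N5, and a benzene ring bonded through C2. The ring has six carbon atoms. One of them bears a fluorine atom, meta to C2, and the other four that are not C2 bear hydrogen. The azide chain runs from N5 through N7 to N8, with a double bond drawn between each neighbouring pair. N7 carries a formal positive charge, N8 carries a formal negative charge, and N5 carries none, so the molecule as a whole is neutral. N5 has two bonded neighbours, C1 and N7, and N8 stands at the end of the chain. C2 is the ring atom that bears the carbonyl group.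

The reaction as drawn is `O=[C:1]([N:5]=[N+:7]=[N-:8])[c:2]1cccc(F)c1>>[N:8]#[N:7].O=[C:1]=[N:5][c:2]1cccc(F)c1`. As drawn, from left to right, this step is a Curtius rearrangement.

One molecule gives two, and every atom of the reactant is found in the products. Two bonds break: C2-C1 and N5-N7. One bond forms: C2-N5. C1-N5 rises to a double bond, and N7-N8 rises to a triple bond.

N7 and N8 make up the dinitrogen molecule `N#N`, which carries no formal charges. The other product is the isocyanate `O=[C:1]=[N:5][c:2]1cccc(F)c1`. Its C1 bears two double bonds, one to the carbonyl oxygen and one to N5, and has no carbon neighbour. Its N5 bears C1 and the ring carbon C2, and it carries no formal charge. The fluorine atom stands meta to C2 on both sides of the reaction.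

Both barriers count from the reactant at its lowest located minimum, at B3LYP-D3(BJ)/def2-SVP, with geometries and harmonic frequencies of that level, as an ideal gas at 298.15 K and 1 atm; in this class one molecule passes through the saddle point. The Gibbs free energy of activation is the electronic barrier plus the changes in zero-point energy and thermal enthalpy, plus the entropy term, which is minus the temperature times the change in entropy. A correction of -4.9 kcal/mol leads from 41.1 kcal/mol in electronic energy to 36.2 kcal/mol in free energy. One molecule keeps its translation and nearly all its rotation: the entropy term alone comes to -2.2 kcal/mol. 220 reactions of the class are counted: their median correction is -3.6 kcal/mol, and four of five run from -4.9 kcal/mol to -3.1 kcal/mol; here it lies at the lower end of that range. What to try on a further reaction of the class: take off 3.6 kcal/mol, allow a margin of 1.3 kcal/mol; at least four cases in five stayed inside that. Here: 37.5 kcal/mol with the median correction, 36.2 kcal/mol by the calculation: 1.3 kcal/mol apart, inside the margin.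

How often such an estimate holds was counted on some computed cases of the class; for further cases it may hold less often.

With the geometries unchanged, a better level, ωB97M-V/def2-TZVP, gives this step an electronic barrier of 31.9 kcal/mol.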